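Let us begin with what is drawn on the board: `CSCC[C@@H](c1oc(C)cc(=O)c1O)[OH:1].Cn1cc[n+:7]([C:5](C)=O)c1.CC(=O)[O-:3]>>CSCC[C@@H](c1oc(C)cc(=O)c1O)[O:1][C:5](C)=O.CC(=O)[OH:3].Cn1cc[n:7]c1`. The drawing shows an acyl transfer from an acyl imidazolium ion to an alcohol, with a carboxylate taking the proton. On the left stand three partners. The substrate is a secondary alcohol, and O1 and H1 are its hydroxyl oxygen and hydrogen. The carbon that bears O1 also carries a sulfur-containing side chain and a ring. That ring is six-membered, with one oxygen among its ring atoms, and it bears a ketone, a hydroxyl group and a methyl group. In the acetyl methylimidazolium, C5 is the acetyl carbonyl carbon, joined to N7 of a five-membered ring, and the positive formal charge is drawn on N7. The acetate carries its negative formal charge on O3. On the right, O1 bears the acetyl group in an ester, the former H1 sits on O3 in acetic acid, and N7 belongs to neutral methylimidazole. So O1-C5 and H1-O3 form, while C5-N7 and O1-H1 break.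

Before we look at any number, we hear a forecast. The forecaster was given the structures, the changing bonds, the method and the questions, and no number. The forecaster reasoned that the positively charged ring would make C5 very electrophilic and would make an excellent leaving group. The forecaster pictured the reactants in the gas phase as a tightly bound ion pair. The forecaster argued that reaching the transition state would mean reorganising that pair and giving up some electrostatic attraction. The new centre at C5 should cost something as well.

The forecaster thought C5-N7 would be long and weak for an amide-type link because the nitrogen lone pair would be tied up in the ring. It expected that bond to lengthen noticeably as C5 pyramidalised and the leaving group loosened. Full departure was expected to come after the transition state. The forecaster reasoned that acetate would be a strong base in the gas phase. It expected O1-H1 to be clearly stretched at the saddle point, with the proton moved toward O3.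

Now we turn to the calculation. Both geometries and energies were obtained with the neural network potential OrbMol v2. The potential was fitted to ωB97M-V/def2-TZVPD. A small network taught on like steps at the potential's target DFT level corrected each electronic energy. For the energies on our board, counting starts at the path's first minimum, with gas-phase electronic energy; in that minimum the molecules form one complex. The climb comes out as a 5.4 kcal/mol barrier. The blind guess of 13.0 kcal/mol for the barrier lay 7.6 kcal/mol too high. The balance of the step is a reaction energy that comes to -14.6 kcal/mol, between the path's two minima, the products lying together as one complex. One conformer and arrangement of the partners was followed, and a lower one is not ruled out.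

We move on to the geometry, with the two new bonds. For the oxygen on C5 we write down O1-C5 at 2.05 Å at the saddle and O1-C5 at 1.38 Å at the product end. For the proton on the acetate we write down H1-O3 at 1.11 Å in the transition structure and H1-O3 at 0.98 Å at the end of the path. The bond orders are Wiberg values, by GFN2-xTB. The saddle point has O1-C5 with a bond order of 0.28 at the transition state and H1-O3 with a bond order of 0.55. For the two bonds that break, it has C5-N7 with a bond order of 0.85 and O1-H1 with a bond order of 0.28.

Now the lengths of those two bonds. On the nitrogen side of C5 we write down C5-N7 at 1.46 Å at the start of the path and C5-N7 at 1.50 Å at the saddle. The forecast of 1.70 Å for C5-N7 lay 0.20 Å too long. On the alcohol we write down O1-H1 at 1.03 Å in the path's first minimum and O1-H1 at 1.33 Å in the transition state. The forecast of 1.20 Å for O1-H1 was 0.13 Å too short. Zero-point energy is left out of the electronic energies, and a hydrogen moves in this step. The path ends with the imidazole off the carbon, and a shallow adduct in between cannot be ruled out at the reference level.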